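`O=[S@:4]1[CH2:1][CH:6]=[CH:8][C@H:3](C(F)(F)F)[O:5]1`

Let us look at the ring on the board. The trifluoromethyl group sits on C3, the carbon that also carries O5, while C1 is a methylene end joined to S4, and S4 carries a second oxygen as well. Here is the step as drawn: `O=[S@:4]1[CH2:1][CH:6]=[CH:8][C@H:3](C(F)(F)F)[O:5]1>>O=[S:4]=[O:5].FC(F)(F)/[CH:3]=[CH:8]\[CH:6]=[CH2:1]`. As drawn, from left to right, this step is a retro-hetero-Diels-Alder loss of sulfur dioxide from a sultine to a diene. We read the changes off the drawing: C1-S4 and C3-O5 break, C1-C6 rises to a double bond, C8-C3 rises to a double bond, O5-S4 rises to a double bond, and C6-C8 drops to a single bond.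

How high should this climb be from the structures alone? The forecaster reasoned that C3-O5 would break with some charge separation and would leave C3 electron poor. It expected the trifluoromethyl group on that carbon to resist this and to make the stretch harder. It thought the cis diene would add a cost. It judged the long and weak carbon-sulfur bond to work the other way. For the products the forecaster reasoned that the bonds lost should outweigh the bonds gained. It expected the cis diene to add to that cost, so the electronic reaction energy should lie above zero.

We fix the convention first: barriers are counted from the minimum at the reactant end of the path; unless something else is named they are given in electronic energy, in the gas phase, at ωB97M-V/def2-TZVP//B3LYP-D3(BJ)/def2-SVP. For the saddle point the calculation places a 33.7 kcal/mol barrier in electronic energy above the minimum at the reactant end of the path at ωB97M-V/def2-TZVP//B3LYP-D3(BJ)/def2-SVP in the gas phase. The blind forecast of 27.0 kcal/mol for the barrier in electronic energy above the minimum at the reactant end of the path at ωB97M-V/def2-TZVP//B3LYP-D3(BJ)/def2-SVP in the gas phase was 6.7 kcal/mol too low.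

Now we walk through the kinds of energy. Zero-point energy is the energy that the vibrations of a molecule keep even at the lowest temperature. With that term included, we write a 32.0 kcal/mol barrier in electronic energy with zero-point energy above the minimum at the reactant end of the path at ωB97M-V/def2-TZVP//B3LYP-D3(BJ)/def2-SVP in the gas phase. Enthalpy brings a 32.1 kcal/mol barrier in enthalpy above the minimum at the reactant end of the path at ωB97M-V/def2-TZVP//B3LYP-D3(BJ)/def2-SVP in the gas phase. Next comes a 31.9 kcal/mol barrier in free energy (harmonic, 1 atm) above the minimum at the reactant end of the path at ωB97M-V/def2-TZVP//B3LYP-D3(BJ)/def2-SVP in the gas phase. The treatment of low modes brings a 31.8 kcal/mol barrier in free energy (low modes after Grimme, 1 atm) above the minimum at the reactant end of the path at ωB97M-V/def2-TZVP//B3LYP-D3(BJ)/def2-SVP in the gas phase. The change of standard state leaves us with a 31.9 kcal/mol barrier in free energy (harmonic, 1 M) above the minimum at the reactant end of the path at ωB97M-V/def2-TZVP//B3LYP-D3(BJ)/def2-SVP in the gas phase and a 31.8 kcal/mol barrier in free energy (low modes after Grimme, 1 M) above the minimum at the reactant end of the path at ωB97M-V/def2-TZVP//B3LYP-D3(BJ)/def2-SVP in the gas phase.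

Let us keep the geometries and change the method. The barrier in electronic energy above the minimum at the reactant end of the path in the gas phase, always with the saddle point and the minima on both sides as optimised at B3LYP-D3(BJ)/def2-SVP, comes to 26.5 kcal/mol at B3LYP-D3(BJ)/def2-SVP, 32.8 kcal/mol at PBE0-D3(BJ)/def2-SVP, 33.5 kcal/mol at ωB97X-D/6-311+G(d,p), 32.4 kcal/mol at ωB97X-D/def2-TZVP and 33.7 kcal/mol at ωB97M-V/def2-TZVP. Set against the geometry's own level, going from B3LYP-D3(BJ)/def2-SVP to PBE0-D3(BJ)/def2-SVP//B3LYP-D3(BJ)/def2-SVP, in electronic energy in the gas phase, raises the barrier, counted from the minimum at the reactant end of the path, by 6.3 kcal/mol. On the same board, going from B3LYP-D3(BJ)/def2-SVP to ωB97X-D/6-311+G(d,p)//B3LYP-D3(BJ)/def2-SVP, in electronic energy in the gas phase, raises the barrier, counted from the minimum at the reactant end of the path, by 7.0 kcal/mol. The last entry of this kind is that going from B3LYP-D3(BJ)/def2-SVP to ωB97X-D/def2-TZVP//B3LYP-D3(BJ)/def2-SVP, in electronic energy in the gas phase, raises the barrier, counted from the minimum at the reactant end of the path, by 5.9 kcal/mol.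

We add the continuum models at the end: going from the gas phase to a conductor-like polarizable continuum model of acetonitrile at B3LYP-D3(BJ)/def2-SVP, in electronic energy, moves the barrier, counted from the minimum at the reactant end of the path, by 0.6 kcal/mol, which counts as about the same, and going from the gas phase to the SMD (solvation model based on density) continuum model of acetonitrile at B3LYP-D3(BJ)/def2-SVP, in electronic energy, moves the barrier, counted from the minimum at the reactant end of the path, by 0.7 kcal/mol, which counts as about the same. The other solvent goes on the board too: going from the gas phase to a conductor-like polarizable continuum model of toluene at B3LYP-D3(BJ)/def2-SVP, in electronic energy, moves the barrier, counted from the minimum at the reactant end of the path, by 0.4 kcal/mol, which counts as about the same, and going from the gas phase to the SMD (solvation model based on density) continuum model of toluene at B3LYP-D3(BJ)/def2-SVP, in electronic energy, moves the barrier, counted from the minimum at the reactant end of the path, by 0.3 kcal/mol, which counts as about the same.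

Now we look at where the step leads. We write down a reaction energy of 11.9 kcal/mol in electronic energy between the minima at the two ends of the path at B3LYP-D3(BJ)/def2-SVP in the gas phase. The step ends with a reaction energy of 9.2 kcal/mol in electronic energy between the minima at the two ends of the path at ωB97M-V/def2-TZVP//B3LYP-D3(BJ)/def2-SVP in the gas phase. The blind forecast of 7.0 kcal/mol for the reaction energy in electronic energy between the minima at the two ends of the path at ωB97M-V/def2-TZVP//B3LYP-D3(BJ)/def2-SVP in the gas phase was 2.2 kcal/mol too low.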